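How far can the median of a class stand in for one of its members? The question has to be put to a single case, and the case has to be read from its drawings before a number is asked for.

The reactant is `N[c:3]1o[cH:9][c:5](O)[c:1]1O`, a five-membered ring of four carbons and one oxygen. C3 carries the amino group, C1 and C5 carry a hydroxyl group apiece, and C9 carries a hydrogen. C3 and C9 are both joined to the ring oxygen, and in the reactant they are not joined directly to one another. The product is `N[C@:3]12O[C@H:9]1[C:5](O)=[C:1]2O`. There the bond C3-C9 forms, so two rings are drawn where one stood: a three-membered ring of C3, C9 and the oxygen, and a four-membered ring of C3, C1, C5 and C9. In the product the one carbon-carbon double bond is drawn between C1 and C5. At the transition state the reacting atoms C3 and C9, together with the spectator ring oxygen, form a ring of three atoms.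

What makes this reaction one of a class, and over which reactions are the numbers of that class counted? The class is defined by the bonds that form and change their bond order (C3-C9 forms, and C3-C1 and C1-C5 and C5-C9 change their bond order), by one reactant molecule and by the RGD1 data set, computed anew at B3LYP-D3(BJ)/def2-SVP; nothing else is shared by rule. The numbers of the class are counted over the 39 reactions of this class from the RGD1 data set that we have computed anew, each with a path of our own that joins its two ends.

The new bond is the thing to ask about now. How far apart are the two carbons where the members pass their saddle points? The collected transition states show a median C3-C9 length of 1.86 Å at the transition states of the class, framed by a 10th-percentile C3-C9 length of 1.82 Å and a 90th-percentile C3-C9 length of 1.94 Å. What does that spread say for the case in hand, if the case itself is held back? As to the distance, the class card's estimate of 1.86 Å for C3-C9 at the transition state, made without this reaction, came out 0.01 Å too short. The optimised saddle point of this reaction has a C3-C9 distance of 1.87 Å at the transition state. Where on the way from reactant to product does it lie? By the calculation, the saddle point is early.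

A length is one matter and a height is another. Before a height can be named, it must be known what kind of energy is meant and from where it is counted: what follows is electronic energy at ωB97M-V/def2-TZVP on geometries from B3LYP-D3(BJ)/def2-SVP in the gas phase wherever nothing else is named, with each barrier counted from the minimum at the reactant end of the path.

What, then, is the anchor? The class has a median barrier of the class of 86.2 kcal/mol in electronic energy above the minimum at the reactant end of the path. Where does its lower edge lie? The count over the members gives a 10th-percentile barrier of the class of 75.5 kcal/mol. And what do the products cost? The same count yields a median reaction energy of the class of 57.2 kcal/mol in electronic energy.

A median is a count over a class. What does it yield when it is asked to speak for this reaction alone? For the height, the class card's estimate of 86.3 kcal/mol for the barrier in electronic energy above the minimum at the reactant end of the path at ωB97M-V/def2-TZVP//B3LYP-D3(BJ)/def2-SVP in the gas phase, made without this reaction, came out 9.3 kcal/mol too high. How large a miss does the card make when it is tested on its own reactions? That test returns a mean absolute error of 5.7 kcal/mol for the card's own estimate of the barrier in electronic energy (the median of the other members), each member left out in turn.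

What remains is the case's own result. Between the two ends of the path, the computed energies show a reaction energy of 53.9 kcal/mol in electronic energy between the minima at the two ends of the path at ωB97M-V/def2-TZVP//B3LYP-D3(BJ)/def2-SVP in the gas phase. The closing of C3-C9 in this reaction has a barrier of 77.0 kcal/mol in electronic energy above the minimum at the reactant end of the path at ωB97M-V/def2-TZVP//B3LYP-D3(BJ)/def2-SVP in the gas phase.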